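Begin at the reactant end of the path, before any bond has started to change. Here is the step as drawn: `O=[c:2]1[o:4][c:9](-c2ccccc2)[n:6][n:8]1C1CC1>>O=[C:2]=[O:4].c1ccc([C:9]#[N+:6][N-:8]C2CC2)cc1`. As drawn, from left to right, this step is a loss of carbon dioxide from a 1,3,4-oxadiazol-2(3H)-one to a nitrile imine.

Look at the reactant, `O=[c:2]1[o:4][c:9](-c2ccccc2)[n:6][n:8]1C1CC1`. What do you find? A ring of five atoms, and you can walk round it in this order: C2, O4, C9, N6, N8, and back to C2. C2 is the carbonyl carbon: it carries an oxygen outside the ring, and inside the ring it is bonded to O4 on one side and to N8 on the other. O4 is the ring oxygen, and it links C2 to C9. What sits on the other atoms? C9 bears a phenyl group. N6, its neighbour, bears no group at all. N8 bears a cyclopropyl group, attached through one carbon of that three-membered ring.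

Now, what must happen to get from this ring to the products? Two bonds break: C9-O4 and N8-C2. These two share no atom, so cutting both divides the ring into two fragments, and no bond forms between atoms that were apart in the reactant.

Take the smaller fragment. It holds C2, O4 and the carbonyl oxygen, and it is the carbon dioxide, `O=[C:2]=[O:4]`. C2-O4 rises to a double bond, so C2 ends up doubly bonded to each of its two oxygens.

And the other fragment? It is the open chain of C9, N6 and N8, written `[C:9](#[N+:6][N-:8]C1CC1)c1ccccc1`. C9 keeps its phenyl group and N8 keeps its cyclopropyl group. C9-N6 is drawn as a triple bond here, N6 carries a formal positive charge and N8 a formal negative charge, and these two charges cancel, so the fragment is neutral.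

That is all you can read off the drawings. How high is the saddle point between these two ends, and how far have the two breaking bonds come when the path reaches it?

Counted from the minimum at the reactant end of the path, the energies are electronic, at B3LYP-D3(BJ)/def2-SVP in the gas phase; how far a bond has come is measured by the share made of its change in Wiberg bond order from end to end of the path. The barrier comes to 55.0 kcal/mol, the reaction energy to +41.5 kcal/mol. At the saddle point C9-O4 measures 2.47 Å (bond order 0.11) and N8-C2 measures 1.67 Å (bond order 0.60). At the saddle point the two breaking bonds have come 69% of their way on the mean; its class, 89 steps computed alike, has a median of 70%, with eight of ten from 68% to 70%: this step lies at the lower edge of that span, within a point of its end. Of these steps the half with a reaction energy of +38.3 kcal/mol or under has its saddle points at a median of 70%, the other half at 69%: within a point of each other: in this class the two halves do not part; this step is of the more uphill half. Three classes, computed alike and ordered by their median reaction energies, each with that median and, behind it, the median of how far the bonds have come at its saddle points: a hydroboration of an alkyne by a free monomeric borane, boron and hydrogen adding to one side over four centres, 52 steps: -48.6 kcal/mol, 28%; a 1,4-shift of a hydrogen from the syn alkyl group of a carbonyl oxide to its end oxygen, 39 steps: -17.0 kcal/mol, 43%; this step's class, 89 steps: +38.3 kcal/mol, 70%. Over the steps of this step's class the bond in C9-O4's place is the further along at the saddle point in 99 of every 100, the one in N8-C2's place in 0; in 1 the two are level or no call can be made; in this step C9-O4 is the further along. On a next step of this step's class allow for 2 points to either side of the class's median: eight of ten or more of its steps lie within that.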